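`COc1cccc([C:4]2=[CH:6][C@@H:3]3O[C@H:5]2[CH:1]=[CH:2]3)c1`

We have a bridged bicycle on the board. The aryl group, a benzene ring with a methoxy group meta to the point of attachment, sits on C4, and C6 next to it carries one hydrogen. C4 and C6 share a double bond. C4 is bonded to the bridgehead C5, and C6 to the bridgehead C3. Each bridgehead holds one hydrogen, and both are bonded to the same oxygen, which forms the bridge. C1 and C2 make up the other double bond, with C1 on C5 and C2 on C3. The step we want to follow is `COc1cccc([C:4]2=[CH:6][C@@H:3]3O[C@H:5]2[CH:1]=[CH:2]3)c1>>COc1cccc([C:4]#[CH:6])c1.o1[cH:3][cH:2][cH:1][cH:5]1`.

The step drawn here, read from left to right, is a retro-Diels-Alder loss of an alkyne from a 7-oxanorbornadiene to a furan.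

Two bonds break, C3-C6 and C5-C4. On the right of the arrow, C4 and C6 are joined by a triple bond, and C3, C2, C1 and C5 stand in furan with the oxygen.

What should we look for? The forecaster reasoned that opening the bicyclic skeleton and making furan would push the reaction forward. It thought the cost would lie in taking C4-C6 from double to triple, with a partly bent alkyne fragment in the transition state. It expected the aryl group on C4 to lower the barrier a little. The forecaster reasoned that C5-C4 would loosen ahead of C3-C6, because charge or radical character at C4 would spread into the aryl ring. It expected the two bonds to stay coupled through one transition state, with no intermediate on the way. The forecaster judged that a strongly exothermic reaction should have no very late transition state. It concluded that the breaking bonds would be stretched while furan and the alkyne would be only partly developed, and that the transition state would be central.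

Now we walk the path, and we fix our conventions at the board. Energies are given in electronic energy at B3LYP-D3(BJ)/def2-SVP in the gas phase, unless something else is named, and a barrier is counted from the minimum at the reactant end of the path. Bond orders are Wiberg bond orders in the IAO basis.

Our eyes go to C3-C6 and C5-C4: at 2% of the stretch of the path in which the bonds change the electronic energy at B3LYP-D3(BJ)/def2-SVP in the gas phase is 9.1 kcal/mol above the minimum at the reactant end of the path, with C3-C6 at 1.58 Å (bond order 0.94), C5-C4 at 1.69 Å (0.87).

Where does the transition state lie? The transition state comes at 54% of the stretch of the path in which the bonds change. The blind forecast that the transition state would be central holds: judged by how far the bond changes have come, the transition state is central.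

At the saddle point the calculation finds a barrier in electronic energy above the minimum at the reactant end of the path at B3LYP-D3(BJ)/def2-SVP in the gas phase that comes to 35.3 kcal/mol. Beside it stands a barrier in electronic energy above the minimum at the reactant end of the path at ωB97M-V/def2-TZVP//B3LYP-D3(BJ)/def2-SVP in the gas phase that comes to 41.5 kcal/mol. On the height of the climb, the blind forecast of 31.0 kcal/mol for the barrier in electronic energy above the minimum at the reactant end of the path at B3LYP-D3(BJ)/def2-SVP in the gas phase came out 4.3 kcal/mol too low.

Do C5-C4 and C3-C6 change together or one after the other? C5-C4 reaches half of its change at 38% of the stretch of the path in which the bonds change, and C3-C6 reaches half of its change at 55% of that stretch. C5-C4 is further along than C3-C6 at the transition state. The blind forecast that C5-C4 would change before C3-C6 along the path has the numbers leaning its way: they put C5-C4 ahead, though not by enough on every measure for a firm call. As for the shape of the path, the forecast that the path would run in one stage holds: along the path the bonds change in one stage.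

We return to C3-C6 and C5-C4 once more: at 100% of the stretch of the path in which the bonds change the electronic energy at B3LYP-D3(BJ)/def2-SVP in the gas phase is 19.3 kcal/mol above the minimum at the reactant end of the path, with C3-C6 at 2.53 Å (bond order 0.06), C5-C4 at 2.75 Å (0.04). The point at 100% of that stretch is not the path's end: its energy stands 14.4 kcal/mol above the minimum at the product end of the path. The calculation gives a reaction energy of 4.9 kcal/mol in electronic energy between the minima at the two ends of the path at B3LYP-D3(BJ)/def2-SVP in the gas phase. The forecaster's guess of a strongly exothermic reaction does not hold at this level: between these minima the step is uphill.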